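What happens in the step `CCC[N:6]([C:7](C)=[O:8])[Si:4](C)(C)C>>CCC/[N:6]=[C:7](\C)[O:8][Si:4](C)(C)C`, and how high is its barrier?

Let us begin with the bonds: Si4-O8 has to be made, and Si4-N6 has to be broken. As drawn, from left to right, this step is a 1,3-shift of a silyl group from nitrogen to oxygen.

The reactant is an amide with silicon on its nitrogen. N6 carries three groups: a straight propyl chain, the trimethylsilyl group through Si4, and the acetyl carbon C7. C7 bears a methyl group and is joined to O8 by a double bond, and O8 has no other partner. Si4 carries three methyl groups beside its bond to N6. The drawing also changes between C7 and its two neighbours: N6-C7 rises to a double bond, and C7-O8 drops to a single bond. In the product, O8 bears the trimethylsilyl group, and N6 bears the propyl chain as its one substituent beside the new double bond to C7.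

The geometries come from B3LYP-D3(BJ)/def2-SVP; the barriers, electronic energies in the gas phase, count from the reactant at its lowest located minimum. 18.0 kcal/mol at B3LYP-D3(BJ)/def2-SVP, 17.4 kcal/mol at B3LYP-D3(BJ)/def2-TZVP: this step's barrier moves by -0.6 kcal/mol between the two. Its class, 185 steps computed alike, has a median of -0.5 kcal/mol for that change, with eight of ten from -0.9 kcal/mol to -0.2 kcal/mol: this step lies inside that span. For a next step of this class computed alike, add the class's median to its barrier at B3LYP-D3(BJ)/def2-SVP and allow 0.4 kcal/mol either way for the barrier at B3LYP-D3(BJ)/def2-TZVP: it held in eight of ten or more of these steps. Left as it stands, this step's 18.0 kcal/mol at B3LYP-D3(BJ)/def2-SVP lies 0.6 kcal/mol from its barrier at B3LYP-D3(BJ)/def2-TZVP; the sum with the median, 17.5 kcal/mol, is 0.1 kcal/mol off, within the allowance. This step is itself among the 185 steps counted.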